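`CC(C)/[CH:2]=[S+:1]/[O-:6].CC(C)O[CH:4]=[CH2:3]`

The bonds you have to make are C2-C3 and O6-C4, between the labelled atoms of `CC(C)/[CH:2]=[S+:1]/[O-:6].CC(C)O[CH:4]=[CH2:3]>>CC(C)O[C@H:4]1[O:6][S:1][C@H:2](C(C)C)[CH2:3]1`. The step drawn here, read from left to right, is a 1,3-dipolar cycloaddition of a sulfine (a thiocarbonyl oxide) to an alkene. This sulfine has two forms, and this step starts from the one with the larger group on carbon across from the oxygen; its barrier and reaction energy count from that form alone. What are the two molecules? On the left stands the sulfine `CC(C)/[CH:2]=[S+:1]/[O-:6]`, where S1 carries the formal positive charge and O6 the formal negative one. S1 is double-bonded to C2, and C2 bears an isopropyl group and one hydrogen. Its partner is the alkene `[CH2:3]=[CH:4]OC(C)C`: C3 is a methylene end, and C4 bears one hydrogen and an isopropoxy group, attached through that group's oxygen. What becomes of the double bonds? C2-S1 drops to a single bond, and C3-C4 drops to a single bond. Now read the product, `CC(C)O[C@@H:4]1[CH2:3][C@@H:2](C(C)C)[S:1][O:6]1`. It is a five-membered ring running C4, O6, S1, C2, C3, and it carries no formal charges. C4 holds the isopropoxy group beside O6, C2 holds the isopropyl group beside S1, and both are stereocentres as drawn. What shape does the saddle point take? There the reacting atoms form a ring of five atoms, and the arrangement is exo, with isopropoxy as the reference group. Barriers are heights above the separated molecules; the geometries are those optimised in the gas phase, and a solvent model enters by single-point energies on them; the barriers told here are electronic energies, all at B3LYP-D3(BJ)/def2-SVP. The barrier of this step is 2.7 kcal/mol in the gas phase, 3.9 kcal/mol in a conductor-like polarizable continuum model of toluene, and the shift is +1.2 kcal/mol. Looking at all 492 counted steps of this class, eight of ten shifts lie from +0.7 kcal/mol to +1.9 kcal/mol, around a median of +1.3 kcal/mol; this step, itself counted, lies within that span. For a further step that belongs to this class, add 1.3 kcal/mol to the value in the gas phase, and the result estimates that step's barrier in the conductor-like model of toluene; the margin that goes with the estimate is 0.6 kcal/mol, the span's greatest distance from the median; the margin is as wide as the shift scatters in the class and says nothing of a model's accuracy. Taking this step as the case, 2.7 kcal/mol plus 1.3 kcal/mol is 4.0 kcal/mol, while the conductor-like model of toluene gives 3.9 kcal/mol, a distance of 0.1 kcal/mol, inside the margin; without the 1.3 kcal/mol of the rule the gap is 1.2 kcal/mol. Oxidised sulfur needs a larger basis than def2-SVP. With the geometries unchanged, a better level, ωB97M-V/def2-TZVP, gives this step a gas-phase barrier of 14.1 kcal/mol.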